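Which bonds have to be made and broken in `CC/[N:9]=[C:6](\C)[CH-:2][N+:1]#[C:8]c1cccc(C#N)c1>>CC[n:9]1[c:6](C)[cH:2][n:1][c:8]1-c1cccc(C#N)c1`? One bond forms, C8-N9, and none breaks. On the left, C8-N1 is drawn as a triple bond and C6-N9 as a double bond; on the right both belong to the new ring, as does C2-C6. The left side carries a formal negative charge on C2 and a formal positive charge on N1, and the right side carries no formal charge. C8 bears the benzene ring with its cyano group, C6 a methyl group and N9 an ethyl group. The new bond joins the two ends of the chain N9, C6, C2, N1, C8, so a ring of five atoms closes.

As drawn, from left to right, this step is a ring closure of a C-imidoyl nitrile ylide to an imidazole.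

Where does the path come from? The saddle point and the minima on both sides were optimised at B3LYP-D3(BJ)/def2-SVP in the gas phase. Three further levels are single points on those geometries: B3LYP/6-31G(d), M06-2X/6-31G(d) and PBE0-D3(BJ)/def2-TZVP. What does going to each of them do to the barrier, and how high is the barrier at each?

What follows is electronic energy at B3LYP-D3(BJ)/def2-SVP in the gas phase, with each barrier counted from the reactant at its lowest located minimum, wherever nothing else is named.

What does B3LYP/6-31G(d) do to the barrier? With B3LYP-D3(BJ)/def2-SVP as the reference, B3LYP/6-31G(d)//B3LYP-D3(BJ)/def2-SVP gives a barrier, counted from the reactant at its lowest located minimum, that is 1.1 kcal/mol higher, in electronic energy in the gas phase.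

What of M06-2X/6-31G(d), which keeps that basis set and has another functional? With B3LYP-D3(BJ)/def2-SVP as the reference, M06-2X/6-31G(d)//B3LYP-D3(BJ)/def2-SVP moves the barrier, counted from the reactant at its lowest located minimum, by no more than 0.4 kcal/mol, in electronic energy in the gas phase: the two values count as about the same.

And PBE0-D3(BJ)/def2-TZVP, with another functional and another basis set? With B3LYP-D3(BJ)/def2-SVP as the reference, PBE0-D3(BJ)/def2-TZVP//B3LYP-D3(BJ)/def2-SVP moves the barrier, counted from the reactant at its lowest located minimum, by no more than 0.3 kcal/mol, in electronic energy in the gas phase: the two values count as about the same.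

How high, then, is the barrier to closing the ring? Taking the values in the same sequence, the step starts from a barrier that comes to 1.7 kcal/mol above the reactant at its lowest located minimum, in electronic energy at B3LYP-D3(BJ)/def2-SVP in the gas phase. Next stands a barrier that comes to 2.8 kcal/mol above the reactant at its lowest located minimum, in electronic energy at B3LYP/6-31G(d)//B3LYP-D3(BJ)/def2-SVP in the gas phase. Then comes a barrier that comes to 2.1 kcal/mol above the reactant at its lowest located minimum, in electronic energy at M06-2X/6-31G(d)//B3LYP-D3(BJ)/def2-SVP in the gas phase. The sequence closes with a barrier that comes to 1.4 kcal/mol above the reactant at its lowest located minimum, in electronic energy at PBE0-D3(BJ)/def2-TZVP//B3LYP-D3(BJ)/def2-SVP in the gas phase.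

What lies between the two ends of the step, the open chain and the imidazole? The calculation assigns the closure a -61.4 kcal/mol reaction energy between the reactant and the product, each at its lowest located minimum, in electronic energy at B3LYP-D3(BJ)/def2-SVP in the gas phase. The second value is a -58.4 kcal/mol reaction energy between the reactant and the product, each at its lowest located minimum, in electronic energy at B3LYP/6-31G(d)//B3LYP-D3(BJ)/def2-SVP in the gas phase. The third is a -68.8 kcal/mol reaction energy between the reactant and the product, each at its lowest located minimum, in electronic energy at M06-2X/6-31G(d)//B3LYP-D3(BJ)/def2-SVP in the gas phase. The fourth is a -66.3 kcal/mol reaction energy between the reactant and the product, each at its lowest located minimum, in electronic energy at PBE0-D3(BJ)/def2-TZVP//B3LYP-D3(BJ)/def2-SVP in the gas phase.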